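As drawn, two groups flank the reacting atoms, a methyl group on a ring nitrogen and a para-cyclobutylphenyl group on the ring carbon: `C[n:5]1[n:6][n:7][c:3](-c2ccc(C3CCC3)cc2)[n:8]1>>C[N-:5][N+:8]#[C:3]c1ccc(C2CCC2)cc1.[N:6]#[N:7]`. The step drawn here, read from left to right, is a loss of dinitrogen from a 2,5-disubstituted tetrazole to a nitrile imine.

The reactant `C[n:5]1[n:6][n:7][c:3](-c2ccc(C3CCC3)cc2)[n:8]1` is built on a five-membered ring of four nitrogens and one carbon, and its ring atoms run N5, N6, N7, C3, N8 and back to N5. The methyl group stands on N5, whose ring neighbours are N6 and N8. The aryl group stands on C3, whose ring neighbours are N7 and N8; it is a benzene ring joined to C3 through one carbon, with a cyclobutane ring on the para carbon. N6, N7 and N8 bear no substituent, and N8 lies between the two substituted ring atoms. The reactant has no formal charge on any atom.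

Two bonds break, C3-N7 and N5-N6, and each joins one end of the N6-N7 unit to the rest of the ring. No new bond forms as drawn; the two breaks open the ring and divide it into two fragments. One fragment holds N6 and N7: N6-N7 rises to a triple bond, and this pair leaves as dinitrogen, `N#N`. The other fragment, `C[N-:5][N+:8]#[C:3]c1ccc(C2CCC2)cc1`, is an open chain that runs from the methyl group through N5, N8 and C3 to the aryl group. In it, C3-N8 rises to a triple bond, N8 bears a formal positive charge and N5 bears a formal negative charge.

The geometries come from B3LYP-D3(BJ)/def2-SVP; the barriers, electronic energies in the gas phase, count from the reactant at its lowest located minimum. This step's barrier reads 44.0 kcal/mol at B3LYP-D3(BJ)/def2-SVP and 51.6 kcal/mol at ωB97M-V/def2-TZVP, a move by +7.6 kcal/mol. Over 125 steps of the class, computed alike, that change has a median of +7.9 kcal/mol; its middle eight tenths run from +6.8 kcal/mol to +9.0 kcal/mol: this step lies inside that span. Add the class's median to a barrier at B3LYP-D3(BJ)/def2-SVP: in eight of ten or more of these steps the sum lay within 1.1 kcal/mol of the barrier at ωB97M-V/def2-TZVP; on a next step of the class allow for as much. Held against this step: the sum, 51.9 kcal/mol, lies 0.3 kcal/mol from the barrier at ωB97M-V/def2-TZVP, 51.6 kcal/mol: inside the allowance.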